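`C=[C:2]1[O:9][C:1](=O)[C@@:6]1(C)C(F)(F)F`

A: The one position we vary is the group on C6, and four groups are tried there: trifluoromethyl, 4-pyridyl, 2-pyridyl and dimethylcarbamoyl. Here is the trifluoromethyl member as drawn: `C=[C:2]1[O:9][C:1](=O)[C@@:6]1(C)C(F)(F)F>>C=[C:2]=[C:6](C)C(F)(F)F.O=[C:1]=[O:9]`.

B: Read it for me. What is lost, and what is left?

A: The reactant holds a four-membered ring of three carbons and one oxygen, with an exocyclic methylene on one ring carbon and a carbonyl group on another. Two bonds break, C6-C1 and O9-C2. C1 and O9 go off in carbon dioxide, where C1-O9 rises to a double bond. In the other fragment C6-C2 rises to a double bond, and C2 stands in the middle of a chain of three carbons joined by two double bonds. All four members share this change.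

B: And where do they differ?

A: In the group on C6, the carbon that parts from C1 and takes the double bond to C2. C6 carries a methyl group in every member, and each varied group is joined to C6 through a carbon atom. The 4-pyridyl member is `C=[C:2]1[O:9][C:1](=O)[C@@:6]1(C)c1ccncc1` and the 2-pyridyl member is `C=[C:2]1[O:9][C:1](=O)[C@@:6]1(C)c1ccccn1`. Both carry a six-membered ring with one nitrogen. In the 2-pyridyl member that nitrogen is bonded to the ring carbon attached to C6, and in the 4-pyridyl member it stands opposite that carbon. The dimethylcarbamoyl member, `C=[C:2]1[O:9][C:1](=O)[C@@:6]1(C)C(=O)N(C)C`, puts a carbonyl carbon on C6, and that carbon also bears a nitrogen with two methyl groups. The trifluoromethyl member puts a carbon with three fluorines there.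

B: So we have a pyridyl pair and two open-chain groups. How high is the barrier to this ring opening, and how much does it shift with the group on C6?

A: Start with the convention: barriers are counted from the reactant at its lowest located minimum; unless something else is named they are given in electronic energy, in the gas phase, at ωB97M-V/def2-TZVP//B3LYP-D3(BJ)/def2-SVP. Setting trifluoromethyl beside 4-pyridyl, the barrier in electronic energy above the reactant at its lowest located minimum at ωB97M-V/def2-TZVP//B3LYP-D3(BJ)/def2-SVP in the gas phase for the 4-pyridyl member, 49.9 kcal/mol, is lower than that for the trifluoromethyl member, 51.7 kcal/mol. Setting 2-pyridyl beside dimethylcarbamoyl, the barrier in electronic energy above the reactant at its lowest located minimum at ωB97M-V/def2-TZVP//B3LYP-D3(BJ)/def2-SVP in the gas phase for the 2-pyridyl member, 51.4 kcal/mol, and that for the dimethylcarbamoyl member, 50.7 kcal/mol, are about the same.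

B: How wide is the whole window?

A: The four members span a range of 1.8 kcal/mol between the lowest and the highest value of the barrier in electronic energy above the reactant at its lowest located minimum at ωB97M-V/def2-TZVP//B3LYP-D3(BJ)/def2-SVP in the gas phase in the series.

B: Is there a second set of barriers in the calculation?

A: Yes, and its four members span a range of 2.2 kcal/mol between the lowest and the highest value of the barrier in electronic energy above the reactant at its lowest located minimum at B3LYP-D3(BJ)/def2-SVP in the gas phase in the series.

B: Now the two sides of the reaction. Where do the separated products stand against the reactant?

A: The calculation arrives at a reaction energy for the trifluoromethyl member of -0.7 kcal/mol in electronic energy between the separate, relaxed molecules of the two sides at ωB97M-V/def2-TZVP//B3LYP-D3(BJ)/def2-SVP in the gas phase. Within the pyridyl pair there is a reaction energy for the 4-pyridyl member of -1.8 kcal/mol in electronic energy between the separate, relaxed molecules of the two sides at ωB97M-V/def2-TZVP//B3LYP-D3(BJ)/def2-SVP in the gas phase, and a reaction energy for the 2-pyridyl member of -0.6 kcal/mol in electronic energy between the separate, relaxed molecules of the two sides at ωB97M-V/def2-TZVP//B3LYP-D3(BJ)/def2-SVP in the gas phase stands beside it. The remaining group brings a reaction energy for the dimethylcarbamoyl member of -1.1 kcal/mol in electronic energy between the separate, relaxed molecules of the two sides at ωB97M-V/def2-TZVP//B3LYP-D3(BJ)/def2-SVP in the gas phase.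

B: On to the saddle point. What do bond orders and charges mean in this work, and where on the path does it stand?

A: The bond orders are of Wiberg's kind, in the IAO basis and the charges are IAO charges, at B3LYP-D3(BJ)/def2-SVP. As for its place, the transition state is late in all four members.

B: How long is C6-C1 at that point across the four?

A: In rising order of the length of C6-C1 at the transition state: the dimethylcarbamoyl member, 1.80 Å; the 2-pyridyl member, 1.85 Å, and the 4-pyridyl member, 1.85 Å, and the trifluoromethyl member, 1.87 Å, about the same.

B: And O9-C2?

A: In rising order of the length of O9-C2 at the transition state: the 4-pyridyl member, 2.05 Å, and the 2-pyridyl member, 2.07 Å, and the trifluoromethyl member, 2.07 Å, about the same; the dimethylcarbamoyl member, 2.13 Å.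

B: Which of the two breaking bonds has come further in each member?

A: At the transition state of the trifluoromethyl member, O9-C2 is further along than C6-C1. At the transition state of the 2-pyridyl member, C6-C1 is less advanced than O9-C2, and at the transition state of the 4-pyridyl member, C6-C1 is less advanced than O9-C2. At the transition state of the dimethylcarbamoyl member, C6-C1 is less advanced than O9-C2.

B: Where does the charge sit? Take O9 to begin with.

A: In rising order of the charge on O9 at the transition state: the dimethylcarbamoyl member, -0.51 e; the 4-pyridyl member, -0.48 e, and the 2-pyridyl member, -0.47 e, and the trifluoromethyl member, -0.47 e, about the same.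

B: And C6, the atom that bears the group?

A: The two open-chain groups show a charge of -0.17 e on C6 at the transition state of the trifluoromethyl member and a charge of -0.14 e on C6 at the transition state of the dimethylcarbamoyl member. The pyridyl pair shows a charge of -0.12 e on C6 at the transition state of the 2-pyridyl member and a charge of -0.11 e on C6 at the transition state of the 4-pyridyl member.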